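Seeing `C[S:3]C.CCC[C@@H:9](C)[Cl:6]>>CCC[C@H:9](C)[S+:3](C)C.[Cl-:6]`, the forecaster reasoned that two neutral molecules would have to give a cation and an anion in one encounter. The step drawn here, read from left to right, is a bimolecular alkylation of a sulfide by an alkyl halide to a sulfonium salt. Partner A is `C[S:3]C`, which bears S3, and partner B is `CCC[C@@H:9](C)[Cl:6]`, which bears Cl6 and C9. Read from the drawing, S3 forms a new bond to C9 and C9-Cl6 breaks. C9 carries a methyl group, a propyl group, a hydrogen and the chlorine, while S3 carries two methyl groups. The drawn product has three carbon groups on S3 and stands beside a free chloride. The propyl chain and the methyl groups keep all their bonds.

The forecaster judged the neutral sulfide to be only a moderately strong nucleophile. It expected chloride to be a moderate leaving group. The forecaster reasoned that the methyl and propyl groups on C9 would stand in the way of sulfur approaching opposite Cl6. It argued that these groups would push the barrier up beyond that of a primary centre. The forecaster thought that even a polar medium would leave the step slow and uphill. The forecaster inferred its figure for the barrier from these considerations.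

The forecaster pictured C9 as roughly trigonal at the transition state, with sulfur and chlorine on opposite sides. It expected both S3-C9 and C9-Cl6 to be stretched at that point, with C9-Cl6 the slightly longer of the two. The forecaster judged the ions on the right to be less stable than the neutral molecules on the left. It reasoned that the transition state should therefore look like the products, with the carbon-chlorine bond largely broken and the sulfur-carbon bond partly formed. The forecaster concluded that the transition state should be late.

The calculation can now be taken item by item. It locates a saddle point with a single imaginary frequency of 296i cm-1, and the path runs in one stage. The geometry comes next, and the breaking bond is the natural place to start. The path opens with C9-Cl6 at 1.87 Å at the reactant end of the path. The saddle point then has C9-Cl6 at 2.57 Å at the transition state. The forecast of 2.45 Å for C9-Cl6 came out 0.12 Å too short, which counts as a hit. The bond to sulfur is read in the same way, from the other end of the path. The path ends with S3-C9 at 1.87 Å at the product end of the path. The optimised saddle point has S3-C9 at 2.70 Å at the transition state. The forecast of 2.40 Å for S3-C9 came out 0.30 Å too short. The guess that C9-Cl6 would be the slightly longer of the two bonds at the transition state does not hold: S3-C9 is the longer.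

A second view of the same structure comes from its electrons. By bond order is meant the Wiberg bond order in the IAO basis, by charge the IAO charge, at B3LYP-D3(BJ)/ma-def2-SVP (with p functions on hydrogen). The saddle point carries S3-C9 with a bond order of 0.28 at the transition state and C9-Cl6 with a bond order of 0.32. Set against the two ends of the path, S3-C9 has made 30% of its change in bond order, and C9-Cl6 has made 65% of its change in bond order. On average the two forming and breaking bonds stand at 48% of their change in bond order. The blind forecast that the transition state would be late does not hold: the transition state is central. Comparing the two bonds directly, at the transition state, C9-Cl6 is further along than S3-C9. Along the path C9-Cl6 changes before S3-C9, and the step has a synchronicity of 0.63 at the transition state. The motion at the saddle point is shared: S3-C9 makes up 48% of the stretching of the two forming and breaking bonds in the imaginary mode, and C9-Cl6 makes up 52% of the stretching of the two forming and breaking bonds in the imaginary mode.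

The atoms can be followed as well. The account of chlorine begins with -0.22 e on Cl6 at the reactant end of the path and continues with -0.75 e on Cl6 at the transition state. The account of sulfur begins with 0.04 e on S3 at the reactant end of the path and continues with 0.20 e on S3 at the transition state. Counted over whole molecules, partner A has given up 0.22 e of charge at the transition state, and partner B has taken up 0.22 e of charge at the transition state.

What remains is the energy of this structure. Barriers are counted from the separated molecules; unless something else is named they are given in enthalpy, in a conductor-like polarizable continuum model of acetonitrile, at ωB97M-V/def2-TZVP//B3LYP-D3(BJ)/ma-def2-SVP (with p functions on hydrogen); the geometries were optimised in that medium too. The frontier orbitals of the separate partners offer one comparison: the gap from the HOMO of partner B to the LUMO of partner A at B3LYP-D3(BJ)/ma-def2-SVP (with p functions on hydrogen), 8.6 eV, is larger than the gap from the HOMO of partner A to the LUMO of partner B at B3LYP-D3(BJ)/ma-def2-SVP (with p functions on hydrogen), 6.3 eV. Distortion and interaction come next, and the 0.1 kcal/mol of electronic energy to distort partner A, the 23.0 kcal/mol of electronic energy to distort partner B and the electronic interaction energy of -10.3 kcal/mol between them add up to the barrier of 12.8 kcal/mol in electronic energy above the separated molecules at B3LYP-D3(BJ)/ma-def2-SVP (with p functions on hydrogen) in a conductor-like polarizable continuum model of acetonitrile. Between the partners, the electronic distortion energy of partner B at B3LYP-D3(BJ)/ma-def2-SVP (with p functions on hydrogen) in a conductor-like polarizable continuum model of acetonitrile, 23.0 kcal/mol, is larger than that of partner A, 0.1 kcal/mol. The calculation also compares the barrier with and without the continuum. Going from the gas phase to a conductor-like polarizable continuum model of acetonitrile at B3LYP-D3(BJ)/ma-def2-SVP (with p functions on hydrogen), both on the geometries optimised in a conductor-like polarizable continuum model of acetonitrile, in electronic energy, lowers the barrier, counted from the separated molecules, by 11.6 kcal/mol. The two sides of the drawn step are separated by a reaction energy of 2.1 kcal/mol in enthalpy between the separate, relaxed molecules of the two sides at ωB97M-V/def2-TZVP//B3LYP-D3(BJ)/ma-def2-SVP (with p functions on hydrogen) in a conductor-like polarizable continuum model of acetonitrile. The height of the barrier comes last. With the saddle point and the minima on both sides kept as optimised at B3LYP-D3(BJ)/ma-def2-SVP (with p functions on hydrogen), the barrier in enthalpy above the separated molecules in a conductor-like polarizable continuum model of acetonitrile comes to 12.9 kcal/mol at B3LYP-D3(BJ)/ma-def2-SVP (with p functions on hydrogen), 15.9 kcal/mol at B3LYP-D3(BJ)/def2-TZVP, 23.3 kcal/mol at M06-2X/def2-TZVP, 22.3 kcal/mol at ωB97X-D/def2-TZVP and 22.3 kcal/mol at ωB97M-V/def2-TZVP. The blind forecast of 30.0 kcal/mol for the barrier in enthalpy above the separated molecules at ωB97M-V/def2-TZVP//B3LYP-D3(BJ)/ma-def2-SVP (with p functions on hydrogen) in a conductor-like polarizable continuum model of acetonitrile came out 7.7 kcal/mol too high.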